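`CN(O)[C:2](O)([O:4][CH3:6])[O:9]C`

The bonds of this step change in a ring of four reacting atoms at the saddle point, C2, O4, C6 and O9: `CN(O)[C:2](O)([O:4][CH3:6])[O:9]C>>CN(O)[C:2](O)=[O:4].C[O:9][CH3:6]`. In this step, as in every member of its class, a carbon-oxygen bond forms, two carbon-oxygen bonds break and a carbon-oxygen single bond becomes a double bond; the members are steps that start from one molecule, all from two public data sets and recomputed here. In the steps of one class the same bonds change and the same ones share an atom; the members have at most 10 non-hydrogen atoms.

The reactant `CN(O)[C:2](O)([O:4][CH3:6])[O:9]C` is one small molecule built round a single carbon, C2. That carbon carries four single bonds, all to atoms other than carbon: one to a hydroxyl group, one to a nitrogen, and one each to the oxygens O4 and O9 of two methoxy groups. The nitrogen bears a methyl group and a hydroxyl group of its own. C6 is the methyl carbon on O4, and O9 has an unlabelled methyl group; the labels are what tell these two methoxy groups apart. The new bond C6-O9 joins the methyl carbon of one methoxy group to the oxygen of the other. C6-O4 breaks and O9-C2 breaks. In the same step C2-O4 rises to a double bond. Two molecules come out of the one. In `CN(O)[C:2](O)=[O:4]` C2 is a carbonyl carbon with O4 as its carbonyl oxygen, and it bears the hydroxyl group and the nitrogen beside it. In `C[O:9][CH3:6]` O9 bears two methyl groups, C6 among them, and this product is an ether.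

The two barriers are taken from the minimum at the reactant end of the path; one level serves throughout, B3LYP-D3(BJ)/def2-SVP, for geometries and harmonic frequencies too; free energies are for an ideal gas at 1 atm, 298.15 K; in this class one molecule passes through the saddle point. A Gibbs free energy of activation adds to the electronic barrier the changes in zero-point energy, thermal enthalpy and, times minus the temperature, entropy. This step's barrier is 74.0 kcal/mol in electronic energy and 70.4 kcal/mol in free energy: a correction of -3.6 kcal/mol. One molecule keeps its translation and nearly all its rotation: the entropy term alone comes to -0.8 kcal/mol. 110 of this class's steps give a median correction of -2.1 kcal/mol; their middle four fifths span -3.4 kcal/mol to -0.9 kcal/mol; the step told here lies under that range. The rule to carry over: electronic barrier less 2.1 kcal/mol gives the barrier in free energy, within 1.3 kcal/mol for at least four in five counted steps. On this step the rule predicts 71.9 kcal/mol, the calculation finds 70.4 kcal/mol, 1.5 kcal/mol away, outside the margin.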